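`C[C:6]([CH3:4])=[CH:8][CH-:10][N+:7]#[C:1]c1ccc(Cl)cc1`

H4-C1 has to be made and H4-C4 has to be broken in this reaction: `C[C:6]([CH3:4])=[CH:8][CH-:10][N+:7]#[C:1]c1ccc(Cl)cc1>>C[C:6](=[CH2:4])/[CH:8]=[CH:10]\[N:7]=[CH:1]\c1ccc(Cl)cc1`.

As drawn, from left to right, this step is a [1,6] shift of hydrogen from a methyl group, cis to the dipole on the far carbon of the vinyl group, to the nitrile carbon of a C-vinyl nitrile ylide, giving a 2-azatriene.

What stands at the reacting atoms of the ylide? H4 sits on C4, one of two methyl carbons on C6, and C6 is joined by a double bond to C8. C8 is bonded to C10, which bears one hydrogen and the negative formal charge. C10 is bonded to N7, which bears the positive formal charge and a triple bond to C1. C1 carries a phenyl ring with chlorine para to it, and no hydrogen.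

What stands there in the product? C1 now holds the former H4, the chlorophenyl ring and a double bond to N7. No atom carries a formal charge.

Which bonds between the carbons change as drawn? C4-C6 rises to a double bond, and C4 becomes a methylene end. C8-C10 rises to a double bond, with C6 and N7 cis across it as drawn. C6-C8 drops to a single bond.

Nothing was optimised in a solvent model: the gas-phase geometries are kept, and the energy in such a model is computed on them as they are; every barrier is taken from the reactant at its lowest located minimum; every barrier here is an electronic energy at B3LYP-D3(BJ)/def2-SVP.

For this step a barrier of 13.7 kcal/mol in a conductor-like polarizable continuum model of acetonitrile stands beside one of 14.3 kcal/mol in the SMD (solvation model based on density) continuum model of acetonitrile, and the shift is +0.6 kcal/mol.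

Across the 166 steps counted in this class, eight of ten shifts lie from +0.5 kcal/mol to +0.8 kcal/mol, around a median of +0.6 kcal/mol; this step belongs to those counted and lies within that span.

If a further step of this class is in question, the barrier in the SMD model of acetonitrile is estimated as the one in the conductor-like model of acetonitrile plus 0.6 kcal/mol, plus or minus 0.2 kcal/mol (so far does the span reach from its median); the margin takes up the spread of the shift: how near a continuum model comes to a real solvent is another matter.

Put to this step, the rule gives 13.7 kcal/mol plus 0.6 kcal/mol, or 14.3 kcal/mol: to the tenth the barrier computed in the SMD model of acetonitrile; with nothing added the gap would be 0.6 kcal/mol.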